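Bonds to make and break in `[BH3-:8][NH3+:9].CC(C)CC[C:6](C)=[O:5]>>[BH2:8][NH2:9].CC(C)CC[C@@H:6](C)[OH:5]`: H9-O5 forms, H8-C6 forms, H9-N9 breaks, B8-H8 breaks. As drawn, from left to right, this step is a transfer of two hydrogens from an amine borane to a carbonyl group.

Going through the left side atom by atom, for later me. One molecule is `[BH3-:8][NH3+:9]`, the amine borane: B8 and N9 are joined by a single bond, with a formal negative charge drawn on B8 and a formal positive charge drawn on N9. B8 carries three hydrogens, and H8 is one of them. N9 also carries three hydrogens, and H9 is one of them. The other molecule is `C[C:6](=[O:5])CCC(C)C`, a methyl ketone, and its carbonyl group is C6 double-bonded to O5. C6 has three neighbours here: O5, a methyl group and a carbon chain. That chain starts with two methylene groups and ends in an isopropyl group. O5 is bonded to C6 alone.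

Now the traffic between the two molecules. H9 moves from N9 to O5, and H8 moves from B8 to C6. The two hydrogens leave neighbouring atoms of one molecule and arrive on neighbouring atoms of the other. C6-O5 drops to a single bond. B8-N9 is drawn as a single bond on both sides of the arrow, so the drawing alone says nothing about any change there.

The right side, then. One product is `[BH2:8][NH2:9]`: B8 and N9 each keep two hydrogens, and neither atom has a formal charge as drawn. The other is `CC(C)CC[C@@H:6](C)[OH:5]`, a secondary alcohol. C6 now has four neighbours: the former H8, O5, the methyl group and the chain. It is drawn with a defined configuration. O5 has become a hydroxyl group, with the former H9 on it. The methyl group and the chain come across the arrow with their connections untouched, and all the reacting atoms are those of the amine borane's boron-nitrogen unit and the carbonyl group.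

A bond's progress is the share made of its change in Wiberg bond order from end to end of the path; the energies, electronic, in the gas phase, at B3LYP-D3(BJ)/def2-SVP, count from the complex of the two partners. The barrier comes to 13.8 kcal/mol, the reaction energy to -10.3 kcal/mol. The saddle point has H9-O5 at 1.30 Å (bond order 0.34), H8-C6 at 1.40 Å (bond order 0.41), H9-N9 at 1.18 Å (bond order 0.55) and B8-H8 at 1.36 Å (bond order 0.53). At the saddle point the four forming and breaking bonds have come 40% of their way on the mean; its class, 97 steps computed alike, has a median of 38%, with eight of ten from 35% to 41%: this step lies at the upper edge of that span, within a point of its end. These steps split at their median reaction energy, -15.3 kcal/mol: the more downhill half has its saddle points at a median of 38%, the other half at 39%: within a point of each other: in this class the two halves do not part; this step is of the less downhill half. Three classes computed alike, in the order of their median reaction energies, each with that median and with the median of how far the bonds have come at its saddle points: a 1,3-dipolar cycloaddition of an azide to an alkyne, 145 steps: -66.6 kcal/mol, 22%; this step's class, 97 steps: -15.3 kcal/mol, 38%; a cheletropic loss of carbon monoxide from a cyclic ketone to a diene, 333 steps: +28.4 kcal/mol, 58%. A next step of this step's class has 3 points to allow for around the class's median: eight of ten or more of its steps keep within that.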